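`O=Cc1ccc([C:4]#[N+:6][S-:3])cc1.CO[CH:7]=[CH2:1]`

Take the two bonds that have to be made, C4-C1 and S3-C7, and find their atoms in the reaction as drawn: `O=Cc1ccc([C:4]#[N+:6][S-:3])cc1.CO[CH:7]=[CH2:1]>>CO[C@@H:7]1[S:3][N:6]=[C:4](c2ccc(C=O)cc2)[CH2:1]1`. The step drawn here, read from left to right, is a 1,3-dipolar cycloaddition of a nitrile sulfide to an alkene.

What is the first molecule, then? You are looking at `O=Cc1ccc([C:4]#[N+:6][S-:3])cc1`, a benzene ring with two groups para to each other: a formyl group and the nitrile sulfide unit. That unit is a chain of three atoms, with C4 bonded to the benzene ring, N6 in the middle and S3 at the far end. C4-N6 is drawn as a triple bond, N6 bears a formal positive charge, and S3 bears a formal negative charge.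

And the second molecule? It is `[CH2:1]=[CH:7]OC`, methyl vinyl ether, whose double bond joins C7 to C1, a methylene end. C7 bears one hydrogen and the methoxy group.

Which bonds have to be broken? None breaks outright. C1-C7 drops to a single bond, and C4-N6 is drawn as a double bond on the right-hand side.

What do you get? The product `CO[C@H:7]1[CH2:1][C:4](c2ccc(C=O)cc2)=[N:6][S:3]1` is a five-membered ring, running C7, S3, N6, C4, C1. In it, C4 bears the formylphenyl group, C1 is a methylene carbon, and C7 is a stereocentre drawn with one configuration. You will find no formal charges in this product.

The barriers told here are electronic energies, all at B3LYP-D3(BJ)/def2-SVP; barriers are heights above the separated molecules; the geometries are those optimised in the gas phase, and a solvent model enters by single-point energies on them. From the gas phase to a conductor-like polarizable continuum model of toluene this step's barrier goes from 3.3 kcal/mol to 4.1 kcal/mol; that makes a shift of +0.8 kcal/mol. With 570 steps of this class counted, the shift of the barrier has +1.4 kcal/mol as its median and +0.9 kcal/mol to +2.3 kcal/mol as the span of eight in ten; this step belongs to those counted and lies below that span. Should a further step of the class come up, add 1.4 kcal/mol to its barrier in the gas phase to estimate the one in the conductor-like model of toluene, in most cases within 0.9 kcal/mol, the span's greatest distance from the median; the margin is as wide as the shift scatters in the class and says nothing of a model's accuracy; at 0.9 kcal/mol the margin is over half of the median's 1.4 kcal/mol: the rule says which way the barrier shifts rather than how far. For the step at hand, 3.3 kcal/mol plus 1.4 kcal/mol gives 4.7 kcal/mol, while the conductor-like model of toluene gives 4.1 kcal/mol, and that leaves 0.6 kcal/mol, inside the margin; without the 1.4 kcal/mol of the rule the gap is 0.8 kcal/mol; a step past the span's end nearer the median may still be inside the margin, which goes by the longer side.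

How often such an estimate holds was counted on some computed cases of the class; for further cases it may hold less often.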